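`C1CC1[N+:3](=[CH2:7])[O-:5].C[C:1](C(F)(F)F)=[O:9]`

Student: What happens to the bonds when these two molecules join?

Tutor: Let us begin with the ring of five atoms in which the bonds change: C1, O9, C7, N3 and O5, in that order around the ring. Here is the reaction as drawn, with those labels on the atoms: `C1CC1[N+:3](=[CH2:7])[O-:5].C[C:1](C(F)(F)F)=[O:9]>>C[C@:1]1(C(F)(F)F)[O:5][N:3](C2CC2)[CH2:7][O:9]1`. As drawn, from left to right, this step is a 1,3-dipolar cycloaddition of a nitrone to a carbonyl group.

Take the two molecules one at a time. One is `[CH2:7]=[N+:3]([O-:5])C1CC1`. Its N3 carries a positive formal charge and its O5 a negative one; N3 also holds a double bond to the methylene end C7 and a single bond to a cyclopropyl ring. The other is `C[C:1](=[O:9])C(F)(F)F`, a ketone. Its carbonyl carbon C1 carries a methyl group and a trifluoromethyl group, and O9 is the carbonyl oxygen.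

Now read the right-hand side, `C[C@@:1]1(C(F)(F)F)[O:9][CH2:7][N:3](C2CC2)[O:5]1`. The ring is closed there, and both formal charges are gone. Two bonds form, C7-O9 and O5-C1. C7-N3 drops to a single bond, and O9-C1 drops to a single bond. C1 now holds two ring oxygens, O5 and O9, while C7 stands between O9 and N3. The cyclopropyl ring stays on N3, and the methyl and trifluoromethyl groups stay on C1.

Three things stay open, and we will ask each one when the path reaches it. Two conventions come in here. What follows is electronic energy at B3LYP-D3(BJ)/def2-SVP in the gas phase wherever nothing else is named, with each barrier counted from the complex of the two partners. Alongside that, by bond order is meant the Wiberg bond order in the IAO basis, by charge the IAO charge.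

Now follow the path from the reactant end. Look at the pair C7 and O9 and the pair O5 and C1, the atoms that the two new bonds will join. 1% into the stretch of the path in which the bonds change, the electronic energy at B3LYP-D3(BJ)/def2-SVP in the gas phase stands at 1.3 kcal/mol above the complex of the two partners; C7-O9 is 2.67 Å long (bond order 0.05), O5-C1 is 2.28 Å long (0.13).

Where does the transition state lie? The transition state lies at 63% of the stretch of the path in which the bonds change. It is the exo form: the methyl group on C1 points away from N3.

How high is it? In the calculation the path has a barrier of 11.5 kcal/mol in electronic energy above the complex of the two partners at B3LYP-D3(BJ)/def2-SVP in the gas phase. Beside it stands a barrier of 9.9 kcal/mol in electronic energy above the complex of the two partners at ωB97M-V/def2-TZVP//B3LYP-D3(BJ)/def2-SVP in the gas phase.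

How much of their change have C7-O9 and O5-C1 made at that point? The two forming bonds have made 47% of their change in bond order at the transition state, on average: by that measure (under 40% early, over 60% late) it is central; where it lies on the way, in per cent of the stretch, is another measure. Along the path the bonds change in one stage.

Look at C7-O9 and O5-C1 once more. 97% into the stretch of the path in which the bonds change, the electronic energy at B3LYP-D3(BJ)/def2-SVP in the gas phase stands at 3.8 kcal/mol below the complex of the two partners; C7-O9 is 1.53 Å long (bond order 0.83), O5-C1 is 1.50 Å long (0.86).

At 97% of that stretch the path is not yet at its end: the energy there lies 4.7 kcal/mol above the minimum at the product end of the path. The calculation gives a reaction energy of -8.5 kcal/mol in electronic energy between the minima at the two ends of the path at B3LYP-D3(BJ)/def2-SVP in the gas phase.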